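The forecaster thought at once of a ring being pinched shut across its own oxygen. The starting material is `C[c:4]1o[c:7](O)[c:8](O)[cH:6]1`, a five-membered ring of four carbons and one oxygen. C4 carries a methyl group, C7 and C8 each carry a hydroxy group, and C6 carries a hydrogen. C4 and C7 are the two carbons on either side of the ring oxygen. In the product `C[C@@:4]12O[C@:7]1(O)[C:8](O)=[CH:6]2` these two carbons are joined directly, so C7-C4 forms as a new bond. That gives a three-membered ring of C4, the oxygen and C7, fused to a four-membered ring of C4, C7, C8 and C6. As drawn, C7-C8 drops to a single bond, C4-C6 drops to a single bond, and C8-C6 rises to a double bond.

The forecaster reasoned that this is a four-electron closure of the diene part of the ring. It reasoned that the ring would force both ends to close on the same side, which should make the closure a disallowed one with a very costly climb. The forecaster argued that the special stability of the starting ring would be given up and that two small fused rings would have to be built. It expected the product to lie high above the starting material for that reason. The forecaster judged that the methyl and hydroxy groups would ease the climb only marginally. From a product so costly, the forecaster inferred that the transition state should look like the product. It therefore expected the new bond between C4 and C7 to be largely made at that point, and it guessed a length between the product value and the separation in the starting ring.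

Now to what the calculation gives, beginning with geometry. At the saddle point the two carbons being joined, C4 and C7, form a ring of three atoms with the ring oxygen, and the calculation finds a single imaginary frequency of 501i cm-1 there. The saddle point has C7-C4 at 1.98 Å at the transition state, and the finished bicycle has C7-C4 at 1.45 Å at the product end of the path. As for the course of the reaction, the path runs in one stage.

How far have the bonds moved at the top? A word on definitions: charges are IAO charges and bond orders are Wiberg bond orders in the IAO basis, at B3LYP-D3(BJ)/def2-SVP. The calculation gives C7-C4 with a bond order of 0.37 at the transition state, and C7-C4 has made 33% of its change in bond order. Around the rest of the carbon frame it gives C7-C8 with a bond order of 0.93, C8-C6 with a bond order of 1.72 and C4-C6 with a bond order of 1.04. The two carbons being joined also differ in charge. The calculation gives C7 with a charge of 0.33 e at the reactant end of the path and C4 with a charge of 0.16 e. At the top of the path it gives C7 with a charge of 0.51 e at the transition state and C4 with a charge of -0.06 e.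

How high is the climb? For what comes next, energies are given in electronic energy at M06-2X/def2-TZVP//B3LYP-D3(BJ)/def2-SVP in the gas phase, unless something else is named, and a barrier is counted from the minimum at the reactant end of the path. The calculation gives a barrier of 95.1 kcal/mol in electronic energy above the minimum at the reactant end of the path at M06-2X/def2-TZVP//B3LYP-D3(BJ)/def2-SVP in the gas phase. Across the three methods, the same saddle point gives a barrier in electronic energy above the minimum at the reactant end of the path in the gas phase of 94.1 kcal/mol at B3LYP-D3(BJ)/def2-SVP, 93.0 kcal/mol at ωB97M-V/def2-TZVP and 95.1 kcal/mol at M06-2X/def2-TZVP. For the step as a whole the calculation gives a reaction energy of 56.0 kcal/mol in electronic energy between the minima at the two ends of the path at M06-2X/def2-TZVP//B3LYP-D3(BJ)/def2-SVP in the gas phase.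

That leaves the three guesses, taken one at a time. On the height of the climb, the blind forecast of 68.0 kcal/mol for the barrier in electronic energy above the minimum at the reactant end of the path at M06-2X/def2-TZVP//B3LYP-D3(BJ)/def2-SVP in the gas phase came out 27.1 kcal/mol too low. On the new bond, the blind forecast of 1.85 Å for C7-C4 at the transition state came out 0.13 Å too short, which counts as a hit. On where the saddle point lies along the path, the blind forecast that the transition state would be late does not hold: the transition state is early.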